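The forecaster had the two drawn reactants, the drawn product, the list of bonds that change, and the method to be used. It had no energy, no distance and no bond order from any calculation.

The structures are quickly read. The reactants are `NO/[C:2](=[CH:8]/N)[CH3:7]` and propene, `C[CH:1]=[CH2:3]`, and the product is `C[CH:1]([CH3:3])[CH:8](N)[C:2](ON)=[CH2:7]`. C7 is a methyl carbon bonded to C2, and H7 is one of its hydrogens. C2 carries the aminooxy group through oxygen and is double-bonded to C8, which carries an amino group. In propene C1 is the inner alkene carbon with the methyl group, and C3 is the terminal methylene carbon. Between reactants and product, C7-H7 breaks, C3-H7 forms and C8-C1 forms. C2-C7 rises to a double bond, C8-C2 drops to a single bond, and C1-C3 drops to a single bond. The six atoms C7, H7, C3, C1, C8 and C2 make up the ring of the transition state.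

The forecaster reasoned that the amino group and the oxygen substituent push electron density toward C8, which should help the new carbon-carbon bond, but it was mistaken about the amino group, which pushes π density toward C2. It reasoned also that propene has no group to pull electrons toward itself, so the barrier should stay high. The forecaster thought the electron-rich partner would bring the barrier under what two plain alkenes would need. It expected bonding at the inner propene carbon to add some cost. For the hydrogen, the forecaster pictured a transfer short of its middle, so it expected C7-H7 to be moderately stretched and C3-H7 to be the longer of the two. With the carbon-carbon bond expected to be partly made, the forecaster judged the transition state to be central.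

Now the geometry. At the saddle point the calculation gives 1.36 Å for C3-H7 and 2.27 Å for C8-C1 and 1.44 Å for C7-H7 at the transition state. The guess that C3-H7 would be the longer of the two bonds to H7 does not hold. A word on terms for what comes next: by bond order is meant the Wiberg bond order in the IAO basis, by charge the IAO charge, at B3LYP-D3(BJ)/def2-SVP on the data set's geometries. For the hydrogen the calculation gives a C7-H7 bond order of 0.42 at the transition state and a C3-H7 bond order of 0.50. On the two bonds to H7: at the transition state, C7-H7 and C3-H7 are about equally far along. For the carbon-carbon bond, C8-C1 has made 38% of its change in bond order at the transition state. Over the three bonds, on average the three forming and breaking bonds stand at 49% of their change in bond order.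

Then the energies, and the convention comes with them: barriers are counted from the separate reactants, each as the data set optimised it on its own; unless something else is named they are given in electronic energy, in the gas phase, at B3LYP-D3/TZVP. The saddle point and the energies, at B3LYP-D3/TZVP, come from the RGD1 data set, which assigned the saddle point to this reaction with a trained classifier and reports no path followed from it at a DFT level; ours, on the data set's geometries, are the bond orders and charges, at B3LYP-D3(BJ)/def2-SVP. The calculation gives a barrier of 35.8 kcal/mol in electronic energy at B3LYP-D3/TZVP in the gas phase (above the separate reactants, each as the data set optimised it on its own). For the step as a whole it gives a reaction energy in electronic energy at B3LYP-D3/TZVP in the gas phase (between the molecules of the two sides, each as the data set optimised it on its own) that comes to -21.5 kcal/mol. For the way back it gives a reverse barrier in electronic energy at B3LYP-D3/TZVP in the gas phase (above the product as the data set optimised it on its own) that comes to 57.3 kcal/mol.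

That leaves the verdicts, item by item. On the barrier: the blind forecast of 28.0 kcal/mol for the barrier in electronic energy at B3LYP-D3/TZVP in the gas phase (above the separate reactants, each as the data set optimised it on its own) lies 7.8 kcal/mol under the calculated value. On the bond to the propene end: the blind forecast of 1.45 Å for C3-H7 at the transition state is 0.09 Å longer than the calculated value and counts as a hit. On the bond to the methyl carbon: the forecast of 1.35 Å for C7-H7 is 0.09 Å shorter than the calculated value and counts as a hit. On the character of the saddle point: the blind forecast that the transition state would be central holds: the saddle point is central.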